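`Clc1ccccc1-[c:2]1[n:1][n:5][cH:8][n:4][n:11]1.C[C:10]#[CH:6]`

Start at the reacting atoms. C2 of the ring carries an ortho-chlorophenyl group and C8 a hydrogen; of the two alkyne carbons, C6 carries a hydrogen and C10 a methyl group. The whole step as drawn: `Clc1ccccc1-[c:2]1[n:1][n:5][cH:8][n:4][n:11]1.C[C:10]#[CH:6]>>C[C:10]1=[CH:6][C@:2]2(c3ccccc3Cl)[N:1]=[N:5][C@H:8]1[N:4]=[N:11]2`. The step drawn here, read from left to right, is a Diels-Alder reaction of an azine with an alkyne. The azine, `Clc1ccccc1-[c:2]1[n:1][n:5][cH:8][n:4][n:11]1`, is a tetrazine: a six-membered ring of four nitrogens and two carbons, with C2 and C8 opposite each other, N1 and N5 between them on one side and N11 and N4 on the other. None of the four nitrogens carries a substituent. The alkyne, `[CH:6]#[C:10]C`, is propyne, with C6 as its terminal carbon and C10 as its internal one. Two bonds form: C2-C6 joins the aryl-bearing ring carbon to the hydrogen end of the alkyne, and C8-C10 joins the hydrogen-bearing ring carbon to the methyl end. Within the ring, C2-N1, C2-N11, N4-C8 and N5-C8 each drop to a single bond, while N1-N5 and N11-N4 each rise to a double bond. C6-C10 drops from a triple to a double bond. New in `C[C:10]1=[CH:6][C@:2]2(c3ccccc3Cl)[N:1]=[N:5][C@H:8]1[N:4]=[N:11]2` is a bicyclic cage: C2 and C8 are bridgeheads linked by three two-atom bridges, N1-N5, N11-N4 and C6-C10. C2 now bears the aryl group, N1, N11 and C6; C8 bears its hydrogen, N4, N5 and C10. Barriers from the separated molecules, in electronic energy, in the gas phase, on geometries optimised at B3LYP-D3(BJ)/def2-SVP. +3.4 kcal/mol: by so much this step's barrier moves from B3LYP-D3(BJ)/def2-SVP, 11.6 kcal/mol, to B3LYP-D3(BJ)/def2-TZVP, 15.0 kcal/mol. The median move among 182 steps of its class computed alike is +3.0 kcal/mol; eight of ten moves range from +2.5 kcal/mol to +4.0 kcal/mol: this step lies inside that span. The B3LYP-D3(BJ)/def2-TZVP barrier of a next step computed alike is estimated from its B3LYP-D3(BJ)/def2-SVP barrier by adding the class's median, and 1.0 kcal/mol is the allowance: in the class itself that held for eight of ten or more of the steps. Before anything is added, this step's two barriers stand 3.4 kcal/mol apart; the median puts the sum at 14.6 kcal/mol, a distance of 0.4 kcal/mol: within the allowance. None of the 182 steps counted is this step.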